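`C[CH:4]=[C:2]=O.N#Cc1cccc([CH:8]=[O:6])c1`

In both reactions the same aldehyde, `N#Cc1cccc([CH:8]=[O:6])c1`, with its cyano group on the ring, meets a ketene, and the same four atoms react: C2 and C4 of the ketene, C8 and O6 of the aldehyde. C4-C8 forms and C2-O6 forms in the same step, while C4-C2 drops to a single bond and C8-O6 drops to a single bond. Each product holds a four-membered ring. The labelled reaction of the methyl member is `C[CH:4]=[C:2]=O.N#Cc1cccc([CH:8]=[O:6])c1>>C[C@H:4]1[C:2](=O)[O:6][C@H:8]1c1cccc(C#N)c1`, and that of the fluoro member is `O=[C:2]=[CH:4]F.N#Cc1cccc([CH:8]=[O:6])c1>>N#Cc1cccc([C@H:8]2[C@@H:4](F)[C:2](=O)[O:6]2)c1`.

One thing differs: the group on C4. The methyl member starts from `C[CH:4]=[C:2]=O`, the fluoro member from `O=[C:2]=[CH:4]F`. The group sits directly on C4, a reacting atom that takes up a new bond to C8. C4 is joined to C2, the carbon that takes up O6. Three questions are open. How far does this exchange move the barrier? Which of the two new bonds answers at the transition state, the one at the substituted carbon or the one at C2? And where does each step end?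

Energies come first: unless something else is named, an energy here is an electronic energy at ωB97M-V/def2-TZVP on geometries from B3LYP-D3(BJ)/def2-SVP in the gas phase, and a barrier is counted from the separated molecules. In the calculation, going from the fluoro member to the methyl member raises the barrier in electronic energy above the separated molecules at ωB97M-V/def2-TZVP//B3LYP-D3(BJ)/def2-SVP in the gas phase by 10.9 kcal/mol, from 13.1 kcal/mol to 24.0 kcal/mol. For a second reading of the same pair, the barrier in electronic energy above the separated molecules at B3LYP-D3(BJ)/def2-SVP in the gas phase for the fluoro member, 7.9 kcal/mol, is lower than that for the methyl member, 18.4 kcal/mol.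

Now the two transition states, bond by bond. Progress along a bond is read from its bond order, and by bond order is meant the Wiberg bond order in the IAO basis, at B3LYP-D3(BJ)/def2-SVP. The group stands on C4. The bond to look at then is C4-C8, the one that ends on the substituted carbon. The calculation finds that the two members are about the same in the C4-C8 distance and the share of its change in bond order that C4-C8 has made, all at the transition state.

The other new bond, C2-O6, closes at the carbon next to the group. How long is it in each structure? In the optimised structures, C2-O6 at the transition state of the methyl member, 1.71 Å, is shorter than that bond at the transition state of the fluoro member, 1.79 Å. How much of its change has it made? By bond order, the share of its change in bond order that C2-O6 has made at the transition state of the methyl member, 48%, is larger than that at the transition state of the fluoro member, 40%. Within the methyl member the two forming bonds can be set against each other: at the transition state of the methyl member, C2-O6 is further along than C4-C8. On the path as a whole, the transition state is early in both members.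

Where does each step end? For the two products, the reaction energy in electronic energy between the separate, relaxed molecules of the two sides at ωB97M-V/def2-TZVP//B3LYP-D3(BJ)/def2-SVP in the gas phase for the methyl member, -32.3 kcal/mol, is higher than that for the fluoro member, -41.3 kcal/mol.

Does the barrier go along with the C2-O6 distance at the transition state?

In this pair the lower barrier in electronic energy above the separated molecules at ωB97M-V/def2-TZVP//B3LYP-D3(BJ)/def2-SVP in the gas phase goes with the longer C2-O6 distance at the transition state.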